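Student: What has to change in the bonds to turn the left side into the right side of `[cH:9]1[c:3]([O:2][C:6]([CH:5]=[CH2:8])(C)C)c2[C@@H](C)[C@H](Cl)[C@@H](Cl)Cc2[nH]c(c1=O)=O>>C1C2NC(=O)C([C@@H:9]([C:3](=[O:2])C=2[C@@H](C)[C@@H]([C@H]1Cl)Cl)[CH2:8][CH:5]=[C:6](C)C)=O`?

Tutor: Begin with the bonds that are drawn as changing: C8-C9 has to form and C6-O2 has to break. What happens here is a Claisen shift of an allyl aryl ether. Now look at what stands around those atoms. O2 joins C6 to the ring carbon C3. C6 carries two methyl groups and C5, and C5 is double-bonded to the terminal methylene carbon C8. C9 is the ring carbon beside C3 that bears one hydrogen, and its other ring neighbour is a carbonyl carbon. On the right side, O2 has become a carbonyl oxygen on C3. O2-C3 becomes double and C3-C9 becomes single. At the other side of the molecule, C5-C6 turns into a double bond and C8-C5 becomes a single bond.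

So ask this: how long are the bond being made and the bond being broken at the saddle point? The computation shows a C6-O2 separation of 1.46 Å at the reactant end of the path and C8-C9 at 1.55 Å at the product end. Between those two pictures stands the saddle point, with C8-C9 of length 2.34 Å and C6-O2 at 2.04 Å in the transition structure.

GFN2-xTB supplied the Wiberg bond orders. How far has each bond changed in that picture? The bond being made and the bond being broken carry a C8-C9 bond order of 0.26 at the transition state and a C6-O2 bond order of 0.32. Around C3, the optimised structure has a C3-C9 bond order of 1.35 and an O2-C3 bond order of 1.42. Among C5, C6 and C8, it has a C5-C6 bond order of 1.32 and a C8-C5 bond order of 1.60.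

How high is the step, then? The source of both energies and geometries is OrbMol v2 (a neural network potential). On the energies, barriers start from the minimum on the reactant side, in gas-phase electronic energy, save where noted. This step has a barrier of 23.5 kcal/mol. And where does the product lie? The step comes out with a -17.1 kcal/mol reaction energy, between the path's two minima. The path began from one starting conformer. The potential imitates ωB97M-V with def2-TZVPD. The energy of the saddle point was lowered by three tenths of a kcal/mol, to match DFT on related steps.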